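`c1[cH:2][c:6](-[c:7]2[n:8]([CH3:9])c(-c3ccc(Cl)cc3Cl)n[n:5]2)[c:3]([Cl:4])cc1Cl`

The part that moves is the bond C7-C6, which joins a triazole ring to a dichlorophenyl ring: `c1[cH:2][c:6](-[c:7]2[n:8]([CH3:9])c(-c3ccc(Cl)cc3Cl)n[n:5]2)[c:3]([Cl:4])cc1Cl`. A second dichlorophenyl ring sits on the far carbon of the triazole ring and stays out of this step. The step is the passage of two linked aromatic rings through a common plane. Around C7-C6, C3 bears a chlorine, C2 bears a hydrogen, N8 bears a methyl group and N5 is bare. Start and end are drawn alike, and every bond stays in place. Behind the energies and geometries stands OrbMol v2 (a neural network potential). A forecast was made from the drawing and the motion alone.

The forecaster pictured the rings well twisted at the start, with the methyl group on N8 pushing against whichever ortho group lay near it, the chlorine being bulky, and with only weak conjugation pulling toward flatness. The flat form in question was judged the easier of the possible arrangements, since the methyl group met only H2 while Cl4 faced the lone pair of N5. The forecaster reasoned that the triazole ring splayed its substituents outward, which relieved the contact between the methyl group and H2, and that the methyl hydrogens would rotate to stagger it. The contact between Cl4 and N5 was thought to add little steric strain but some lone pair repulsion, and the conjugation regained in the flat form was counted as a partial return on these costs. The forecaster also anticipated that the bond angles at C6 and C7 would open and that the methyl group and Cl4 would bend a little out of the way. The sum was judged a moderate barrier, far below the cost of the opposite flat form, where the methyl group would run into Cl4.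

The calculation then followed the path from the start through the saddle point to the end. At the transition state N8 faces C2 and N5 faces C3. The angle between the two ring planes goes from about 60° at the start to 4° at the saddle and to about 70° at the end. The forecast of 60° for the twist at the start met the computed value. The torsion angle N8-C7-C6-C3 is 175° in the transition state. H9 is a hydrogen of the methyl group on N8, and H2 is the hydrogen on C2. Where N8 passes C2, H9···H2 closes to 2.02 Å in the transition structure. At the transition state, where N5 meets C3, N5···Cl4 is down to 2.87 Å. The geometry at the bond itself comes next, read at the same points along the path. The angle N5-C7-C6 runs from 124° through 124° at the saddle to 126°. At the transition state C7-C6 is 1.48 Å; it is 1.47 Å at the start and 1.47 Å at the end. The potential approximates ωB97M-V with def2-TZVPD. The energies along the path complete the account. Barriers count from the first minimum, as gas-phase electronic energy. The passage has a barrier of 9.6 kcal/mol. A single starting conformer stands behind the barrier. The forecast of 6.0 kcal/mol for the barrier came out 3.6 kcal/mol too low. The end minus the start is 0.6 kcal/mol, too little to call one the lower. Only this passage was computed, not the one that brings N8 past C3.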